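In `Fc1cc(F)cc([C@:7]23O[C@H:8]([CH:2]=[CH:9]2)[C:1](C(F)(F)F)=[C:5]3C(F)(F)F)c1>>Fc1cc(F)cc(-[c:7]2o[cH:8][c:1](C(F)(F)F)[c:5]2C(F)(F)F)c1.[CH:9]#[CH:2]`, two bonds have to break, C7-C9 and C8-C2, and no new bond forms. The reactant is bicyclic: a six-membered carbon ring, running C7, C9, C2, C8, C1, C5 and back to C7, is spanned by one oxygen atom that links C7 and C8. As drawn, that carbon ring holds two double bonds, C2-C9 and C5-C1. C2 and C9 each carry one hydrogen atom, and C1 and C5 each carry a trifluoromethyl group. C7 is a bridgehead and carries a phenyl ring with two fluorine atoms; C8, the other bridgehead, carries one hydrogen atom.

Now follow the two breaking bonds. C7-C9 breaks and C8-C2 breaks, so C2 and C9 lose both of their links to the rest of the skeleton and leave as ethyne. C2-C9, a double bond in the reactant, rises to a triple bond in that ethyne. The remaining atoms, C7, C5, C1, C8 and the oxygen, make up a five-membered ring that is already present in the reactant, as one of the two rings containing the oxygen. In the product this ring is a furan. Written with localized double bonds, C7-C5 rises to a double bond, C1-C8 rises to a double bond and C5-C1 drops to a single bond. The oxygen atom stays bonded to C7 and C8 throughout, and each substituent stays on its carbon. Every one of the six bonds of the carbon ring therefore changes in this one step.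

How high does the saddle point connecting these structures lie? No structure was relaxed in a solvent: each number there rests on single points at the gas-phase geometries and is set against the gas phase; energies are electronic, at B3LYP-D3(BJ)/def2-SVP, the barrier counted from the minimum at the reactant end of the path; 0.5 kcal/mol or less counts as about the same. The calculation gives this step a barrier of 34.1 kcal/mol in the gas phase. In the conductor-like model acetonitrile raises the barrier by 0.3 kcal/mol and toluene raises it by 0.2 kcal/mol: both count as about the same as in the gas phase. In SMD acetonitrile raises the barrier by 1.3 kcal/mol and toluene raises it by 1.3 kcal/mol. The two continuum models part most for toluene: SMD gives a barrier 1.1 kcal/mol higher than the conductor-like model. C7 is the bridgehead with the phenyl ring, and C8 is the bridgehead with the hydrogen atom. The charges are IAO charges. The labelled atoms are the six carbons of the ring as drawn, C1, C2, C5, C7, C8 and C9: at them C7-C9 and C8-C2 break, C7-C5 and C1-C8 rise to a double bond, C2-C9 rises to a triple bond and C5-C1 drops to a single bond. Signs aside, the labelled atoms bear 0.15 e more charge at the transition state than at the reactant end of the path. Take 100 steps computed alike whose labelled atoms bear over 0.10 e more charge, signs aside, at the transition state: acetonitrile in the conductor-like model lowers the barrier in 62 of them, leaves it about the same in 21 and raises it in 17; this step is among the 21 with about the same barrier; in SMD acetonitrile raises this step's barrier.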